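Notes on one step: `C/[CH:1]=[CH:10]\Cl.C[C:5](=[O:4])[O:8][OH:9]>>C[C@H:1]1[C@@H:10](Cl)[O:9]1.C[C:5]([OH:4])=[O:8]`.

C1 carries a methyl group and C10 carries a chlorine; each of the two also keeps one hydrogen, and the two are joined by the double bond. As drawn, the methyl group and the chlorine stand on the same side of that double bond. The other partner is a peroxy acid. Its C5 carries a methyl group, a doubly bonded O4 and a singly bonded O8. O8 leads on to O9, and O9 ends the chain with H9. So the reacting atoms of this partner run O4, C5, O8, O9, H9.

Now the right-hand side. The first product is a three-membered ring of two carbons and an oxygen. Its oxygen is O9, bonded to both C1 and C10; the methyl group stays on C1 and the chlorine stays on C10. The second product is acetic acid: C5 still carries its methyl group, O8 is now the doubly bonded oxygen, and O4 now carries the former H9.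

Which bonds have to change? O9 leaves the peroxy chain and ends up on the two alkene carbons, so C1-O9 forms and C10-O9 forms. O9-O8 breaks. O9-H9 breaks as well, and H9-O4 forms, so the hydrogen ends up on the oxygen that was doubly bonded to C5. C5-O4 drops to a single bond, O8-C5 rises to a double bond, and C1-C10 drops to a single bond. That makes three bonds formed and two broken, all in the same step, with three changes of order beside them.

No structure was relaxed in a solvent: each number there rests on single points at the gas-phase geometries and is set against the gas phase; energies are electronic, at B3LYP-D3(BJ)/def2-SVP, the barrier counted from the complex of the two partners; 0.5 kcal/mol or less counts as about the same. The calculation gives this step a barrier of 20.3 kcal/mol in the gas phase. The conductor-like model lowers the barrier by 3.5 kcal/mol in acetonitrile and lowers it by 1.8 kcal/mol in toluene. SMD lowers the barrier by 2.4 kcal/mol in acetonitrile and lowers it by 1.1 kcal/mol in toluene. The two continuum models part most for acetonitrile: SMD gives a barrier 1.1 kcal/mol higher than the conductor-like model. Charges are IAO charges. The named atoms are C1 and C10 of the double bond and O4, C5, O8, O9 and H9 of the peroxy acid, and at them C1-O9, C10-O9 and H9-O4 form, O9-H9 and O9-O8 break, C1-C10 and C5-O4 drop to single bonds, and O8-C5 rises to a double bond. The named atoms bear about as much charge, whatever its sign, at the transition state as at the reactant end of the path: within 0.10 e. Of every 100 of the 8,461 steps computed alike whose named atoms bear about as much charge, signs aside, at the transition state, within 0.10 e, acetonitrile in the conductor-like model lowers the barrier in 54, leaves it about the same in 33 and raises it in 13: this step is one of the 54 with the lower barrier; in SMD acetonitrile lowers this step's barrier.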